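`[N-:7]=[N+:8]=[O:4].CCOC(=O)[CH:3]=[C:1](C)C>>CCOC(=O)[C@H:3]1[N:7]=[N:8][O:4][C:1]1(C)C`

`[N-:7]=[N+:8]=[O:4].CC(C)(C)[CH:3]=[C:1](C)C>>CC(C)(C)[C@H:3]1[N:7]=[N:8][O:4][C:1]1(C)C`

As drawn, from left to right, either reaction is a 1,3-dipolar cycloaddition of nitrous oxide to an alkene.

Nitrous oxide is the same in the ethoxycarbonyl member and the tert-butyl member: a chain of three atoms, N7, N8 and O4, with a formal minus charge on N7 and a formal plus charge on N8. One end of the alkene is the same as well: C1 carries two methyl groups and is double-bonded to C3, and C3 carries one hydrogen. In both reactions two bonds form, O4-C1 and N7-C3: the end oxygen of nitrous oxide joins the carbon with the two methyl groups, and the end nitrogen joins C3. C1-C3 drops to a single bond, and O4-N8 drops to a single bond. As drawn, no atom leaves. The one group changed stands on C3: the ethoxycarbonyl member has an ethoxycarbonyl group there, joined through its carbonyl carbon, and the tert-butyl member has a tert-butyl group, joined through its central carbon. Either group sits directly on an atom that takes a new bond. Each product is a five-membered ring of C1, C3, N7, N8 and O4, drawn with a double bond between N7 and N8, two methyl groups on C1, and one hydrogen and the changed group on C3.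

One set of geometries, from the gas phase, serves both media; a gap is called only where it is larger than 1.0 kcal/mol; all barriers here are electronic energies from one level, B3LYP-D3(BJ)/def2-SVP; a barrier means, for both members, the height above the separated molecules. In the gas phase, the ethoxycarbonyl member has a barrier of 24.0 kcal/mol and the tert-butyl member one of 21.9 kcal/mol; the tert-butyl member's is the lower by 2.1 kcal/mol. In a conductor-like polarizable continuum model of toluene the barrier is 24.3 kcal/mol for the ethoxycarbonyl member and 21.9 kcal/mol for the tert-butyl member; between the two lies a gap of 2.4 kcal/mol, the tert-butyl member being the lower. The ethoxycarbonyl member's barrier moves by +0.3 kcal/mol from the gas phase to the conductor-like model of toluene, the tert-butyl member's by 0.0 kcal/mol; the tert-butyl member's barrier less the ethoxycarbonyl member's makes a gap of -2.1 kcal/mol before the change and of -2.4 kcal/mol after, a move of 0.3 kcal/mol. For the 107 pairs counted in this class, which 124 reactions make up, a gap moves by 0.3 kcal/mol in the median where a barrier moves by 0.2 kcal/mol (sizes alone), and by 0.6 kcal/mol or less in eight pairs of ten; of the 56 pairs whose gap is called in the gas phase, the order is kept in the conductor-like model of toluene by 54, turned round by none and too close to call for 2; this pair is one of those counted. If a further pair of this class is in question, the gap in the conductor-like model of toluene is usually found within 0.6 kcal/mol of the gap in the gas phase; against a gap's 0.3 kcal/mol, a barrier's own median move is 0.2 kcal/mol: no more; what is counted is how the change of medium carries through a pair, not the error of the continuum model. For this pair the gap's move is 0.3 kcal/mol: within the 0.6 kcal/mol of eight in ten; the order of the two holds, with the tert-butyl member the lower in the gas phase as in the conductor-like model of toluene.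

How often such an estimate holds was counted on some computed cases of the class; for further cases it may hold less often.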